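From `C[C:3](=[O:1])[C:7](c1cccnc1)=[C:4]=[O:9].CO[C:2]#[CH:6]>>CO[c:2]1[o:1][c:3](C)[c:7](-c2cccnc2)[c:4](=[O:9])[cH:6]1` the bonds to be made are O1-C2 and C4-C6, and no bond has to be broken outright: every other change is a change of bond order.

On the left stands the ketene `C[C:3](=[O:1])[C:7](=[C:4]=[O:9])c1cccnc1`. Its acetyl group carries O1 on C3, and C3 is tied to C7. C7 bears the pyridine ring and is doubly bonded to C4, and C4 is doubly bonded to O9. The partner is the alkyne `[CH:6]#[C:2]OC`, with the methoxy group on C2 and one hydrogen on C6.

Now follow the atoms round. O1, C3, C7 and C4 form a chain of four atoms in the ketene, and the alkyne supplies the two atoms that close it. Both new bonds end on alkyne carbons: C2 receives the oxygen, and C6 receives the carbon. The ring of the product `CO[c:2]1[cH:6][c:4](=[O:9])[c:7](-c2cccnc2)[c:3](C)[o:1]1` runs O1, C2, C6, C4, C7, C3, which makes it six-membered.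

Then count the bonds along that ring. The carbonyl of the acetyl group is gone, and O1-C3 drops to a single bond. C3-C7, drawn single in the ketene, rises to a double bond. C7-C4 drops to a single bond, and C4 ends up as the ring ketone carbon with O9 on it. C2-C6 goes from a triple bond to a double bond. The methyl group on C3, the methoxy group on C2 and the pyridine ring on C7 come through as drawn.

Each number in a solvent rests on single points at the gas-phase geometries, in electronic energy at B3LYP-D3(BJ)/def2-SVP, and is set against the gas phase; the barrier is counted from the complex of the two partners; up to 0.5 kcal/mol counts as about the same. For this step the calculation gives a barrier of 13.5 kcal/mol in the gas phase. The conductor-like model lowers the barrier by 0.4 kcal/mol in acetonitrile and lowers it by 0.2 kcal/mol in toluene: both count as about the same as in the gas phase. SMD lowers the barrier by 0.5 kcal/mol in acetonitrile and lowers it by 0.5 kcal/mol in toluene: both count as about the same as in the gas phase. For each solvent the two continuum models, the conductor-like one and SMD, give barriers within 0.5 kcal/mol of each other. By charge is meant the IAO charge. The labelled atoms are O1 and C3 of the acetyl group, C7, C4 and O9 of the ketene unit, and C2 and C6 of the alkyne; at them O1-C2 and C4-C6 form, C3-C7 rises to a double bond, O1-C3 drops to a single bond, C7-C4 drops to a single bond, and C2-C6 goes from a triple bond to a double bond. At the transition state the labelled atoms bear about as much charge, signs aside, as at the reactant end of the path. Take 100 steps computed alike whose labelled atoms bear about as much charge, signs aside, at the transition state: acetonitrile in the conductor-like model lowers the barrier in 46 of them, leaves it about the same in 36 and raises it in 18; this step is among the 36 with about the same barrier; in SMD acetonitrile leaves this step's barrier about the same.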